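Put yourself where the forecaster stood. It could see the two structures, the bonds that change, the level of theory and the medium; what it could not see was any calculated number. Here is the reaction as drawn: `Cl[C:2]#[N+:9][O-:5].COc1ccc(C[C:3]#[CH:6])cc1>>COc1ccc(C[c:3]2[c:2](Cl)[n:9][o:5][cH:6]2)cc1`. As drawn, from left to right, this step is a 1,3-dipolar cycloaddition of a nitrile oxide to an alkyne. Partner A is `[O-:5][N+:9]#[C:2]Cl`, which bears C2, O5 and N9, and partner B is `[CH:6]#[C:3]Cc1ccc(OC)cc1`, which bears C3 and C6.

What can you read off the drawing? C2 bears the chlorine and is joined by a triple bond to N9, which carries the positive charge, while O5 carries the negative one. C3 and C6 share the alkyne triple bond; C3 bears the methylene of the benzyl group and C6 bears a hydrogen. Two bonds form, C2-C3 and O5-C6, and the product is a five-membered ring of C2, C3, C6, O5 and N9.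

What would somebody expect from this alone? The forecaster reasoned that the chlorine on C2 should make partner A electron-poor and reactive. It thought the benzyl group should donate only weakly through its methylene. The forecaster thought this orientation should carry a somewhat higher barrier than the alternative. It assumed that the entropic cost of locking the partners together would already be largely paid in the complex. The forecaster judged from all this what free-energy barrier should stand above the complex. For the lengths, the forecaster reasoned that C2-C3 should be the shorter forming bond, joining the atoms with the larger orbital lobes, a premise that is probably mistaken, since the filled π orbital of such an alkyne usually has its larger lobe on the terminal carbon, here C6. It thought O5-C6 should stay longer, since oxygen would form its bond reluctantly. The forecaster reasoned that building the ring should be strongly exothermic. It concluded that the transition state should resemble the separated partners and be early.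

Now to the calculation. What does the saddle point look like? The calculation locates one with a single imaginary frequency of 396i cm-1. The path runs in one stage. Of the stretching of the two forming bonds in the imaginary mode, C2-C3 makes up 67%.

How long are the forming bonds there? The optimised structure has C2-C3 at 2.30 Å at the transition state. The forecast of 2.15 Å for C2-C3 came out 0.15 Å too short, which counts as a hit. For the oxygen end of the new ring, you find O5-C6 at 2.36 Å. The forecast of 2.45 Å for O5-C6 came out 0.09 Å too long, which counts as a hit.

How far have the bonds come? The charges are IAO charges and the bond orders are of Wiberg's kind, in the IAO basis, at B3LYP-D3(BJ)/def2-SVP. The forming pair stands at C2-C3 with a bond order of 0.22 at the transition state and O5-C6 with a bond order of 0.19. Among the bonds present from the start, you find N9-O5 with a bond order of 1.42, C2-N9 with a bond order of 2.07 and C3-C6 with a bond order of 2.63. In terms of progress, C2-C3 stands at 19% of its change in bond order, and O5-C6 stands at 16% of its change in bond order. The forming pair shows a synchronicity of 0.93 at the transition state. The two forming bonds have made 17% of their change in bond order on average at the transition state. The blind forecast that the transition state would be early holds: the saddle point is early.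

What does it cost to bring the partners to this geometry? Barriers are counted from the complex of the two partners; unless something else is named they are given in free energy (harmonic, 1 M), in the gas phase, at M06-2X/def2-TZVP//B3LYP-D3(BJ)/def2-SVP. On the cost itself, the electronic distortion energy of partner B at B3LYP-D3(BJ)/def2-SVP in the gas phase, 5.2 kcal/mol, is smaller than that of partner A, 13.8 kcal/mol. Against this stands an electronic interaction energy of -13.9 kcal/mol between the two distorted partners at the transition state at B3LYP-D3(BJ)/def2-SVP in the gas phase. Over the whole path, the calculation has a reaction energy in free energy (harmonic, 1 M) between the minima at the two ends of the path at M06-2X/def2-TZVP//B3LYP-D3(BJ)/def2-SVP in the gas phase that comes to -77.0 kcal/mol.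

And how high is the climb? One figure is a barrier in electronic energy above the separated molecules at B3LYP-D3(BJ)/def2-SVP in the gas phase that comes to 5.0 kcal/mol. The figure for the complex is a barrier in free energy (harmonic, 1 M) above the complex of the two partners at M06-2X/def2-TZVP//B3LYP-D3(BJ)/def2-SVP in the gas phase that comes to 21.3 kcal/mol. The blind forecast of 21.0 kcal/mol for the barrier in free energy (harmonic, 1 M) above the complex of the two partners at M06-2X/def2-TZVP//B3LYP-D3(BJ)/def2-SVP in the gas phase came out 0.3 kcal/mol too low, which counts as a hit.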